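The bonds to make and break stand in `O=C(c1c(csc1N)C[N:7](CCC)CCC)c1ccc(Cl)cc1.[CH3:1][Cl:4]>>CCC[N+:7](CCC)([CH3:1])Cc1c(C(=O)c2ccc(cc2)Cl)c(N)sc1.[Cl-:4]`: N7-C1 forms, C1-Cl4 breaks.

The change drawn is a halide displacement at carbon by a tertiary amine.

I read the two sides. In the reactants N7 carries three carbon groups: two propyl chains and a methylene on the sulfur-bearing ring. In the product N7 carries a fourth, the methyl carbon C1, and a formal positive charge. Cl4 stands alone as chloride, with a formal negative charge. The amino group, the ketone and the chlorinated benzene ring are drawn alike on both sides.

One saddle point lies between these two sides. I ask three things. How high is it? Which kind of energy do I quote? Which zero do I count from?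

I need a convention now: counting starts at the separate molecules, in gas-phase electronic energy, save where noted. A neural network potential named OrbMol v2 yielded energies and coordinates.

I take the bare electronic energy as my base. This step has a barrier that comes to 26.5 kcal/mol in electronic energy above the isolated molecules. One initial conformer underlies the barrier.

Next comes free energy, and its low modes need one sentence. After Grimme, each vibration's entropy lies between that of a harmonic oscillator and that of a free rotor, and the softer the vibration, the closer to the rotor, while zero-point energy and enthalpy stay harmonic. In free energy the step has a barrier that comes to 39.8 kcal/mol in free energy (low modes treated after Grimme, at 298 K and 1 atm) above the separated molecules. Free energy instead of electronic energy raises the barrier counted from the separate molecules by 13.3 kcal/mol.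

Two molecules give me two zeros. So far I have used the separated molecules. I turn to the other zero, the two partners lying together. Now the same saddle point carries a barrier that comes to 33.0 kcal/mol in electronic energy above the complex of the two partners. The electronic barrier is 6.5 kcal/mol higher from the two partners' complex than from the isolated molecules. In free energy, this saddle point carries a barrier that comes to 34.4 kcal/mol in free energy above the two partners' complex. The potential stands in for ωB97M-V in def2-TZVPD.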